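`[CH2:6]=[N+:5]=[N-:7].CN(C)C(=O)[C:4](C)=[CH2:8]`

Five atoms make up the ring in which the bonds change: C6, N5 and N7 from one molecule, C4 and C8 from the other. The three-atom unit is diazomethane, `[CH2:6]=[N+:5]=[N-:7]`. Its carbon, C6, is a methylene end bonded to the central nitrogen N5, which carries the formal positive charge, and the terminal nitrogen N7 carries the formal negative charge. No substituent other than hydrogen stands on this unit. The other molecule is an unsaturated amide, `CN(C)C(=O)[C:4](C)=[CH2:8]`. Its carbon-carbon double bond joins C4 to C8. C8 is a terminal methylene carbon with two hydrogens on it. C4 bears a methyl group and the carbonyl carbon of the dimethylamide group, and this carbonyl group therefore stands directly next to the reacting carbon. The two methyl groups of the amide sit on its nitrogen, outside the ring of reacting atoms.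

Two bonds form in this step: C6-C4 joins the diazo carbon to the substituted alkene carbon, and N7-C8 joins the terminal nitrogen to the methylene carbon of the alkene. C6-N5 drops to a single bond, and C4-C8 drops to a single bond. The bond between N5 and N7 is drawn double in the reactant and double in the product.

The product, `CN(C)C(=O)[C@@:4]1(C)[CH2:6][N:5]=[N:7][CH2:8]1`, is a five-membered ring with an azo unit in it. Around this ring the atoms run C4, C6, N5, N7, C8 and back to C4. C6 and C8 are now ring methylene groups, each lying between C4 and one nitrogen. C4 is a quaternary ring carbon, and both of its groups stay on it: the methyl group and the dimethylamide group, which lies outside the ring.

As drawn, this reaction is a 1,3-dipolar cycloaddition of a diazo compound to an alkene; a card of that class is counted over 55 such reactions that we have computed ourselves, each with a path that joins its two ends; all of them are computed here along the path that bonds the substituted carbon of the alkene to the carbon end of the dipole, pair a diazo compound with a 1,1-disubstituted alkene, and vary in the group on the diazo carbon and in the second group on the carbon that bears a methyl group. The level is ωB97M-V/def2-TZVP//B3LYP-D3(BJ)/def2-SVP in the gas phase, the energies are electronic, and a barrier counts from the separated molecules. From 13.5 kcal/mol to 24.3 kcal/mol run the middle eight tenths of the card's barriers; the median of all is 18.8 kcal/mol. Tried on its own members, each left out in turn, the median of the others misses the calculated barrier by 3.3 kcal/mol on the mean; 47% of these estimates lie within two kcal/mol. Made without this reaction, the estimate is 19.0 kcal/mol. The calculation gives a barrier of 17.9 kcal/mol. Among the card's barriers this one lies inside the span that holds eight of ten. The estimate is 1.1 kcal/mol too high; this miss is smaller than the card's mean error, 3.3 kcal/mol. At the saddle point, C6-C4 measures 2.23 Å to 2.31 Å in eight of ten of the card's reactions, 2.27 Å by the card's estimate and 2.21 Å in the calculation; N7-C8 measures 2.04 Å to 2.27 Å in eight of ten of the card's reactions, 2.12 Å by the card's estimate and 2.28 Å in the calculation. The saddle point is early, judged by how far the bond changes have come.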